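Both reactants are five-membered unsaturated lactams. In `C[C:6]1=[CH:5][NH:2][C:9](=[O:8])[CH2:4]1` the carbonyl carbon C9 is tied to the methylene carbon C4 on one side and to the nitrogen N2 on the other, and it carries the oxygen O8 outside the ring. The step expels carbon monoxide: C9-C4 breaks and N2-C9 breaks, and the four atoms left over appear in the product as the open chain `[H]/[N:2]=[CH:5]/[C:6](=[CH2:4])C`. The one position that varies is C6. It carries a methyl group in the methyl member and a hydrogen in the hydrogen member, `[O:8]=[C:9]1[CH2:4][CH:6]=[CH:5][NH:2]1`. C6 is bonded to C4 and to C5. It is itself an end of neither breaking bond, and it stands next to C4, which is one.

From the structures alone, the forecaster reasoned that a group on C6 could act only through the chain of double bonds developing across the four remaining atoms. It thought that a methyl group on an inner carbon of that chain would stabilise the transition state somewhat beyond what it already does for the alkene of the reactant. It also expected some relief for the substituted ring as it opens. The forecaster judged both effects to be weak, and it expected the methyl member to have the lower barrier by a slim margin.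

On the energies, what follows is electronic energy at ωB97M-V/def2-TZVP on geometries from B3LYP-D3(BJ)/def2-SVP in the gas phase wherever nothing else is named, with each barrier counted from the minimum at the reactant end of the path. The order of the two members: the blind forecast that the methyl member would have the lower barrier does not hold: the barrier in electronic energy above the minimum at the reactant end of the path at ωB97M-V/def2-TZVP//B3LYP-D3(BJ)/def2-SVP in the gas phase for the methyl member, 64.7 kcal/mol, is higher than that for the hydrogen member, 63.0 kcal/mol. Set side by side, the barrier in electronic energy above the minimum at the reactant end of the path at ωB97M-V/def2-TZVP//B3LYP-D3(BJ)/def2-SVP in the gas phase of the methyl member lies 1.7 kcal/mol above that of the hydrogen member. As to the size of the difference, the blind forecast of 1.2 kcal/mol for the gap by which the methyl member would lie below the other, both barriers taken in electronic energy above the minimum at the reactant end of the path at ωB97M-V/def2-TZVP//B3LYP-D3(BJ)/def2-SVP in the gas phase, came out 2.9 kcal/mol too large.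

The two saddle points can now be taken bond by bond. C4 is the neighbour of the substituted carbon, and the bond to ask about at that atom is C9-C4. In the optimised structures, C9-C4 at the transition state of the hydrogen member, 2.24 Å, and that bond at the transition state of the methyl member, 2.24 Å, are about the same. The other bond to the departing carbon lies across the ring from the substituent, and there C9-N2 at the transition state of the hydrogen member, 1.88 Å, and N2-C9 at the transition state of the methyl member, 1.87 Å, are about the same.

Lengths say where the atoms are; how much of each bond remains is a separate question, and for it bond orders are Wiberg bond orders in the IAO basis, at B3LYP-D3(BJ)/def2-SVP. For the carbon-carbon bond, the share of its change in bond order that C9-C4 has made at the transition state of the hydrogen member, 65%, and that at the transition state of the methyl member, 65%, are about the same. For the bond to nitrogen, the share of its change in bond order that C9-N2 has made at the transition state of the hydrogen member, 53%, and the share of its change in bond order that N2-C9 has made at the transition state of the methyl member, 52%, are about the same. On the position along the path, the transition state is central in both members.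

What remains is where the step ends. Between the end points, the reaction energy in electronic energy between the minima at the two ends of the path at ωB97M-V/def2-TZVP//B3LYP-D3(BJ)/def2-SVP in the gas phase for the hydrogen member, 34.3 kcal/mol, and that for the methyl member, 34.2 kcal/mol, are about the same.

One more pair of numbers closes the comparison. The methyl member shows a barrier for the methyl member of 63.9 kcal/mol in electronic energy above the minimum at the reactant end of the path at B3LYP-D3(BJ)/def2-SVP in the gas phase. The hydrogen member has a barrier for the hydrogen member of 62.1 kcal/mol in electronic energy above the minimum at the reactant end of the path at B3LYP-D3(BJ)/def2-SVP in the gas phase.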